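What bonds change in the step `CC(=O)C[C@:6]1([Br:4])[N:7]=[N:9]1>>CC(=O)C[C:6][Br:4].[N:7]#[N:9]`, through what kind of transition state does it pass, and how high is its barrier?

Two bonds have to break, C6-N7 and C6-N9, and no new bond has to form between atoms that start apart. The reactant holds a three-membered ring of one carbon and two nitrogen atoms. C6 is the ring carbon; it bears Br4 and a methylene group, and that methylene group carries an acetyl group. N7 and N9 are joined by a double bond in the ring and by a triple bond in the dinitrogen that leaves. C6 ends with only two bonds, to Br4 and to the methylene carbon. The acetyl group keeps all its drawn bonds.

The step drawn here, read from left to right, is a loss of dinitrogen from a diazirine to a carbene.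

In the ring of the reactant, the calculation has C6-N7 at 1.45 Å at the reactant end of the path and C6-N9 at 1.45 Å. Does an intermediate lie between the two ends, or do both bonds go in a single event? The path runs in one stage.

How long are the two bonds at the saddle point? The optimised structure there has 1.78 Å for C6-N7 and 2.07 Å for C6-N9 at the transition state. It is a true saddle point, with a single imaginary frequency of 493i cm-1. How is the motion across it shared between the two bonds? C6-N7 makes up 42% of the stretching of the two breaking bonds in the imaginary mode, and C6-N9 makes up 58% of the stretching of the two breaking bonds in the imaginary mode.

How far has each bond come? For this question, the charges are IAO charges and the bond orders are of Wiberg's kind, in the IAO basis, at B3LYP-D3(BJ)/def2-SVP. C6-N7 has covered 37% of the way to its product bond order at the transition state, and C6-N9 has covered 49% of the way to its product bond order. On average the two breaking bonds stand at 43% of their change in bond order. The nitrogen pair at this point has a bond order of 2.42 for N7-N9. And the bond to bromine, drawn single on both sides of the arrow? The structure has a bond order of 1.13 for C6-Br4.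

Does C6 keep its charge on the way up? The path starts with C6 with a charge of 0.10 e at the reactant end of the path and reaches C6 with a charge of -0.12 e at the transition state.

Where between reactant and product does this structure lie? The saddle point is central.

How high is the barrier? The setting, unless another is named: electronic energy, ωB97M-V/def2-TZVP//B3LYP-D3(BJ)/def2-SVP, the gas phase; a barrier is measured from the minimum at the reactant end of the path. The calculation gives a 35.3 kcal/mol barrier at ωB97M-V/def2-TZVP//B3LYP-D3(BJ)/def2-SVP in the gas phase, in electronic energy, above the minimum at the reactant end of the path.

Where does the step end? The products stand at a 7.3 kcal/mol reaction energy at ωB97M-V/def2-TZVP//B3LYP-D3(BJ)/def2-SVP in the gas phase, in electronic energy, between the minima at the two ends of the path.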